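We begin at the reactant end of the path, with the two molecules and the ring they give written out on the board: `C=CC[N:8]=[N+:4]=[N-:5].C/[CH:2]=[CH:1]/[N+](=O)[O-]>>C=CC[N:8]1[N:4]=[N:5][C@@H:1]([N+](=O)[O-])[C@@H:2]1C`. As drawn, from left to right, this step is a 1,3-dipolar cycloaddition of an azide to an alkene. Let us read the left side slowly. In `C=CC[N:8]=[N+:4]=[N-:5]` the azide unit is a chain of three nitrogens: N8 carries a three-carbon chain ending in a carbon-carbon double bond, N4 in the middle bears a formal plus charge, and N5 at the end bears a formal minus charge. In `C/[CH:2]=[CH:1]/[N+](=O)[O-]` the alkene has two carbons: C1 bears the nitro group, C2 bears the methyl group, and the two groups stand on opposite sides of the double bond, as the drawing has it.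

Now the right side. `C=CC[N:8]1[N:4]=[N:5][C@@H:1]([N+](=O)[O-])[C@@H:2]1C` holds a five-membered ring of three nitrogens and two carbons. Reading round it, N8 is bonded to C2, C2 to C1, C1 to N5, N5 to N4, and N4 back to N8. Two bonds form, N8-C2 and N5-C1, and C2-C1 and N8-N4 each drop to a single bond. The double bond at the end of the chain on N8 is drawn alike on both sides, and so are the nitro group and the methyl group. The formal charges of the azide unit are gone from the ring as drawn.

So much for the drawing. What is open is the path itself. Unless something else is named, barriers are counted from the complex of the two partners and given in electronic energy, in the gas phase, at B3LYP-D3(BJ)/def2-SVP. Bond orders are Wiberg bond orders in the IAO basis and charges are IAO charges.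

We take the gap between N8 and C2 and the gap between N5 and C1, and we write both on the board at each point where we stop. 26% into the stretch of the path in which the bonds change, the electronic energy at B3LYP-D3(BJ)/def2-SVP in the gas phase stands at 12.9 kcal/mol above the complex of the two partners; N8-C2 is 2.23 Å long (bond order 0.19), N5-C1 is 2.46 Å long (0.12).

Now the saddle point. Where does the transition state lie? 45% of the stretch of the path in which the bonds change lies before the transition state. And how far have the two forming bonds come there? Early or late is judged here by the bond orders: on average the two forming bonds have come 35% of their way at the transition state (early under 40%, late over 60%), which makes it early; the place on the way, in per cent of the stretch, is a second measure. How high is it? The calculation finds a 15.9 kcal/mol barrier above the complex of the two partners, in electronic energy at B3LYP-D3(BJ)/def2-SVP in the gas phase. Beside it we write a 20.3 kcal/mol barrier above the complex of the two partners, in electronic energy at ωB97M-V/def2-TZVP//B3LYP-D3(BJ)/def2-SVP in the gas phase. The path runs in one stage.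

We go on along the path and return to N8 and C2, and to N5 and C1. 76% into the stretch of the path in which the bonds change, the electronic energy at B3LYP-D3(BJ)/def2-SVP in the gas phase stands at 2.1 kcal/mol above the complex of the two partners; N8-C2 is 1.68 Å long (bond order 0.79), N5-C1 is 1.90 Å long (0.69). From the point at 76% of that stretch the energy has 22.8 kcal/mol yet to fall to the minimum at the product end of the path. For the whole step the calculation gives a reaction energy that comes to -20.7 kcal/mol between the minima at the two ends of the path, in electronic energy at B3LYP-D3(BJ)/def2-SVP in the gas phase.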